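`C/[CH:1]=[C:4](/[C:7](O)=C/O)[NH2:2]`

Which of the bonds C7-C1 and C7-C4 has to be made here, and which broken? Read it off the step as drawn: `C/[CH:1]=[C:4](/[C:7](O)=C/O)[NH2:2]>>C[CH:1](/[C:7](O)=C/O)[C-:4]=[NH2+:2]`. Steps of two public data sets, computed anew, with the same pattern of forming, breaking and order-changing bonds between the same elements make up its class.

You make C7-C1 and you break C7-C4. Now look at what carries those bonds. The reactant is an open chain of five carbons with two carbon-carbon double bonds and no ring. Walk along it with me. A methyl group stands at one end, bonded to C1, and C1 also carries one hydrogen. C1 is double-bonded to C4. C4 bears the amino group, with N2 and its two hydrogens, and has no hydrogen of its own. C4 is then bonded to C7, which bears a hydroxyl group and is double-bonded to the end carbon of the chain, an unlabelled carbon with a second hydroxyl group and one hydrogen.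

So what travels? C7 with everything on it: its hydroxyl group, its double bond and the end carbon. That unit leaves C4 and lands on C1, the other atom of the drawn double bond. Two further bonds change in the same step: C4-C1 drops to a single bond, and C4-N2 rises to a double bond. Both hydroxyl groups, the methyl group and the double bond at C7 stand unchanged on both sides of the arrow.

What is new in the product? C1 now has four single bonds, to the methyl group, its hydrogen, C4 and C7. C4 has two neighbours, C1 and N2, and is drawn with a formal negative charge; N2 keeps its two hydrogens and is drawn with a formal positive charge. At the saddle point C1, C4 and C7 form a three-membered ring, and C4-N2 lies outside that ring.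

Both barriers are electronic energies in the gas phase, counted from the minimum at the reactant end of the path, on geometries from B3LYP-D3(BJ)/def2-SVP. +0.1 kcal/mol: by so much this step's barrier moves from M06-2X/def2-TZVP, 62.5 kcal/mol, to ωB97M-V/def2-TZVP, 62.6 kcal/mol. In its class, 116 steps computed alike, the same change comes to -0.3 kcal/mol in the median and to between -1.1 kcal/mol and +0.6 kcal/mol in eight of ten: this step lies inside that span. Between M06-2X/def2-TZVP and ωB97M-V/def2-TZVP the class's median move is small, -0.3 kcal/mol: on a next step of this class computed alike it is the allowance that counts: 0.9 kcal/mol around the barrier at M06-2X/def2-TZVP with the median added, as in eight of ten or more of these steps. For this step too the sum came within the allowance: 62.2 kcal/mol, 0.4 kcal/mol from its barrier at ωB97M-V/def2-TZVP; taken as it is, the barrier at M06-2X/def2-TZVP misses that at ωB97M-V/def2-TZVP by 0.1 kcal/mol; this step is one of the 116 steps counted.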